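Two bonds have to be made in `C[C:8]#[N+:3][CH2-:7].CS[CH:5]=[CH2:2]>>CS[C@@H:5]1[CH2:7][N:3]=[C:8](C)[CH2:2]1`: C8-C2 and C7-C5. The step drawn here, read from left to right, is a 1,3-dipolar cycloaddition of a nitrile ylide to an alkene. The ylide is a chain of three heavy atoms: C8 carries a methyl group and is triply bonded to N3, which bears a formal positive charge, and N3 is singly bonded to C7, a methylene end with a formal negative charge. The alkene is methyl vinyl sulfide: C5 carries one hydrogen and the methylthio group, and C2 is its unsubstituted methylene end. No pair of atoms loses its bond entirely as drawn: C2-C5 drops to a single bond. The carbon-nitrogen triple bond of the ylide is a double bond in the product, and both formal charges are gone. The product is a neutral five-membered ring of four carbons and one nitrogen, with the methyl group on C8 and the methylthio group on C5, a stereocentre as drawn. Electronic energies in the gas phase are used throughout; by reaction energy is meant the difference between the separate, relaxed molecules of the two sides; both levels are run on one set of geometries, from B3LYP-D3(BJ)/def2-SVP. From B3LYP/def2-SVP to B3LYP-D3(BJ)/def2-SVP this step's reaction energy goes from -62.8 kcal/mol to -70.6 kcal/mol: a shift of -7.8 kcal/mol. Over 262 counted steps of this class, the shift has a median of -7.4 kcal/mol, eight of ten from -9.0 kcal/mol to -6.1 kcal/mol; among those counted, this step lies inside that span. As to a further step of the class, the class's rule gives its reaction energy at B3LYP-D3(BJ)/def2-SVP as the one at B3LYP/def2-SVP less 7.4 kcal/mol, with a margin of 1.6 kcal/mol, that span's farthest reach from its median; such a margin covers the move from one level to the other and says nothing of the error left at the second. For this step the rule yields -62.8 kcal/mol less 7.4 kcal/mol, that is -70.2 kcal/mol; the value computed at B3LYP-D3(BJ)/def2-SVP is -70.6 kcal/mol; 0.4 kcal/mol apart, inside the margin.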